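I start with the step as drawn: `Fc1c(F)c(F)c(/[C:6]([CH:3]=[CH2:1])=[CH:10]/[CH:5]=[CH:8]\[CH3:11])c(F)c1F>>Fc1c(F)c(F)c([C:6](=[CH:3]/[CH3:1])/[CH:10]=[CH:5]\[CH:8]=[CH2:11])c(F)c1F`. The forecaster reasoned that a triene ending in a methyl group would become a triene of the same pattern, again ending in a methyl group. It judged that the step should be close to thermoneutral.

I check the drawing for myself. I walk the chain from C11 through C8, C5, C10, C6 and C3 to C1, and I count seven carbons. C11 is a methyl carbon at one end. C1 is a methylene end at the other. H11 sits on C11 on the left and on C1 on the right. H11-C11 breaks and H11-C1 forms. As drawn, from left to right, this step is a [1,7]-sigmatropic hydrogen shift.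

The drawn double bonds move along the chain as well. C11-C8 rises to a double bond, C5-C10 rises to a double bond and C6-C3 rises to a double bond. C8-C5 drops to a single bond, C10-C6 drops to a single bond and C3-C1 drops to a single bond. That settles the bookkeeping.

Now the substituent. The pentafluorophenyl ring sits on C6, and neither C11 nor C1 carries it. The forecaster reasoned that the ring would have a modest effect on the barrier because it was attached to neither carbon exchanging the hydrogen. The forecaster thought the ring might lower the barrier a little. The forecaster expected a central transition state because it judged the two sides so alike. It pictured the hydrogen roughly midway between C11 and C1. The forecaster guessed one figure for the barrier and one length for each partial bond.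

I leave the forecast there and open the calculation. I take the breaking bond to begin with. The reactant has H11-C11 measuring 1.11 Å at the reactant end of the path. The optimised saddle point has H11-C11 measuring 1.37 Å at the transition state. The forecast of 1.41 Å for H11-C11 was 0.04 Å too long, which counts as a hit.

The forming bond is my next stop. The product has H11-C1 measuring 1.11 Å at the product end of the path. Back at the saddle point I read H11-C1 measuring 1.37 Å at the transition state. The forecast of 1.43 Å for H11-C1 was 0.06 Å too long, which counts as a hit. H11-C1 at the transition state, 1.37 Å, and H11-C11, 1.37 Å, are about the same.

Lengths alone leave me short of a measure of progress, so I turn to bond orders. Bond orders are Wiberg bond orders in the IAO basis and charges are IAO charges, at B3LYP-D3(BJ)/def2-SVP. The saddle point carries H11-C11 with a bond order of 0.45 at the transition state and H11-C1 with a bond order of 0.45. How far has each bond come? H11-C11 has made 52% of its change in bond order, and H11-C1 has made 48% of its change in bond order. On average the two forming and breaking bonds stand at 50% of their change in bond order. The calculation assigns a synchronicity of 0.96 at the transition state. The blind forecast that the transition state would be central holds: this is a central transition state. H11-C11 and H11-C1 are about equally far along at the transition state.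

The chain bonds are my next check. At the saddle point I find C11-C8 with a bond order of 1.37 at the transition state, C5-C10 with a bond order of 1.43 and C6-C3 with a bond order of 1.41. The same structure has C8-C5 with a bond order of 1.44, C10-C6 with a bond order of 1.37 and C3-C1 with a bond order of 1.38.

I want the two end carbons as well. The reactant has C11 with a charge of -0.39 e at the reactant end of the path and C1 with a charge of -0.27 e. The saddle point has C11 with a charge of -0.33 e at the transition state and C1 with a charge of -0.33 e. The path has a single stage.

That leaves the energy, and I take it in two moves. What follows is electronic energy at ωB97M-V/def2-TZVP on geometries from B3LYP-D3(BJ)/def2-SVP in the gas phase wherever nothing else is named, with each barrier counted from the reactant at its lowest located minimum. Comparing the two sides, I get a reaction energy in electronic energy between the separate, relaxed molecules of the two sides at ωB97M-V/def2-TZVP//B3LYP-D3(BJ)/def2-SVP in the gas phase that comes to 0.6 kcal/mol. Now the height of the climb. On the geometries optimised at B3LYP-D3(BJ)/def2-SVP, the saddle point's and those of the minima on both sides, the barrier in electronic energy above the reactant at its lowest located minimum in the gas phase comes to 22.5 kcal/mol at B3LYP-D3(BJ)/def2-SVP, 23.3 kcal/mol at B3LYP-D3(BJ)/6-31G(d), 24.6 kcal/mol at B3LYP-D3(BJ)/def2-TZVP, 26.8 kcal/mol at M06-2X/def2-TZVP and 28.4 kcal/mol at ωB97M-V/def2-TZVP. The blind forecast of 25.0 kcal/mol for the barrier in electronic energy above the reactant at its lowest located minimum at ωB97M-V/def2-TZVP//B3LYP-D3(BJ)/def2-SVP in the gas phase was 3.4 kcal/mol too low.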